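Which groups sit on the reacting atoms of `C[C:4]1=[C:7](c2ncco2)[N:3](C)[C:6](=[O:1])[C:8]1=O>>C[C:4](/[C:7](c1ncco1)=[N:3]/C)=[C:8]=O.[C-:6]#[O+:1]`? C6 carries the carbonyl oxygen O1 and stands between N3 and C8. N3 bears a methyl group, C8 a second carbonyl oxygen, C4 a methyl group, and C7 an oxazole ring joined through the carbon between that ring's nitrogen and oxygen.

As drawn, from left to right, this step is a loss of carbon monoxide from a pyrrole-2,3-dione to an imidoylketene.

What are the molecules on the two sides? The reactant `CC1=C(c2ncco2)N(C)C(=O)C1=O` has a five-membered ring of one nitrogen and four carbons, with two neighbouring carbonyl groups and one carbon-carbon double bond. On the product side stand two molecules: the open-chain imidoylketene `C/N=C(/C(C)=C=O)c1ncco1` and carbon monoxide `[C-]#[O+]`.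

Which bonds are gone? N3-C6 breaks and C6-C8 breaks, both at C6, and that carbon ends up bonded to O1 alone. C6-O1 is drawn as a triple bond in carbon monoxide, with a formal negative charge on C6 and a formal positive charge on O1.

Which bonds are new? No pair of atoms is newly joined; the new bonds of the drawing are changes of order. N3-C7 rises to a double bond, the carbon-nitrogen double bond of the imidoyl part. C4-C7 drops to a single bond. C8-C4 rises to a double bond, and C8 now stands between C4 and its oxygen in the ketene unit.

A reaction energy is the difference between the separate, relaxed molecules of the two sides; the comparison is of electronic energies in the gas phase; one set of geometries, optimised at B3LYP-D3(BJ)/def2-SVP, serves both levels.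

For this step the calculation gives a reaction energy of 40.3 kcal/mol at B3LYP/def2-SVP and of 44.0 kcal/mol at B3LYP-D3(BJ)/def2-SVP: a shift of +3.7 kcal/mol.

In this class, with 226 steps counted, the median shift is +3.9 kcal/mol, with eight of ten between +3.4 kcal/mol and +4.2 kcal/mol; this step, one of those counted, lies inside that span.

With a further step of this class in hand, the reaction energy at B3LYP-D3(BJ)/def2-SVP is estimated as the one at B3LYP/def2-SVP plus 3.9 kcal/mol, allowing 0.5 kcal/mol (how far that span reaches from its median); the margin is on the shift between the two levels alone, not on how accurate either level is.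

Worked on this step, 40.3 kcal/mol plus 3.9 kcal/mol makes 44.2 kcal/mol, against 44.0 kcal/mol at B3LYP-D3(BJ)/def2-SVP; the two values lie 0.2 kcal/mol apart, inside the margin. With the geometries unchanged, a better level, ωB97M-V/def2-TZVP, gives this step a reaction energy of +33.0 kcal/mol.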